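`C[C:6](=[O:8])[C:10](c1cccnc1)=[C:7]=[O:9].CO[C:2]#[CH:1]`

Bonds to make: O8-C2 and C7-C1, with none to break outright, in `C[C:6](=[O:8])[C:10](c1cccnc1)=[C:7]=[O:9].CO[C:2]#[CH:1]>>CO[c:2]1[o:8][c:6](C)[c:10](-c2cccnc2)[c:7](=[O:9])[cH:1]1`.

As drawn, from left to right, this step is a [4+2] cycloaddition of an alpha-oxoketene with an alkyne to a 4H-pyran-4-one.

Start with the oxoketene. C6 is a ketone carbon: it bears a methyl group, is doubly bonded to O8, and is singly bonded to C10. C10 bears a pyridine ring, attached at the ring carbon two bonds from the ring nitrogen. C10 is also doubly bonded to C7, the central ketene carbon, and C7 is doubly bonded to O9.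

The alkyne is small and has a terminal triple bond, C2-C1. C2 bears a methoxy group through its oxygen, and C1 bears one hydrogen.

The pairing of ends matters for the drawn product: the ketone oxygen O8 joins C2, the alkyne carbon with the methoxy group, and the ketene carbon C7 joins C1, the alkyne carbon with the hydrogen.

Four drawn bond changes come with those two new bonds. O8-C6 drops to a single bond. C10-C7 drops to a single bond. C6-C10 rises to a double bond. C2-C1 drops to a double bond.

New in the product is a six-membered ring of O8, C2, C1, C7, C10 and C6, with O8 as its one ring oxygen. C2 now bears both the methoxy group and O8, and C7 is the ring carbonyl carbon, with O9 as the carbonyl oxygen.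

Electronic energies in the gas phase, barriers from the separated molecules; both levels on geometries from B3LYP-D3(BJ)/def2-SVP.

This step's barrier reads 5.6 kcal/mol at B3LYP-D3(BJ)/def2-SVP and 8.4 kcal/mol at B3LYP-D3(BJ)/def2-TZVP, a move by +2.8 kcal/mol.

Of its class 47 steps are computed alike: for them that move has a median of +3.4 kcal/mol, and eight of ten lie between +2.9 kcal/mol and +4.1 kcal/mol: this step lies under the lower end of that span.

The barrier at B3LYP-D3(BJ)/def2-SVP with the class's median added came within 0.7 kcal/mol of the barrier at B3LYP-D3(BJ)/def2-TZVP in eight of ten or more of these steps: allow for as much on a next step of the class.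

Held against this step: the sum, 9.0 kcal/mol, lies 0.6 kcal/mol from the barrier at B3LYP-D3(BJ)/def2-TZVP, 8.4 kcal/mol: inside the allowance.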